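`CC(C)[SiH2:2][C:9](C)=[O:4]`

Si2 carries an isopropyl group and two hydrogens and is bonded to C9. C9 bears a methyl group and is double-bonded to O4. The step as drawn is `CC(C)[SiH2:2][C:9](C)=[O:4]>>CC(C)[SiH2:2][O:4][C:9]C`.

Read across the arrow, Si2 sits on O4 on the right, and C9 is left with two bonded neighbours, O4 and the methyl carbon. The isopropyl group and the two hydrogens stay on Si2, and the methyl group stays on C9. From the drawing, Si2-O4 forms, Si2-C9 breaks and C9-O4 drops to a single bond.

The step drawn here, read from left to right, is a 1,2-shift of silicon from carbon to oxygen in an acylsilane.

What should these structures lead one to expect? The forecaster pictured Si2 bridging C9 and O4. It reasoned that silicon would accept such a bridging position. The forecaster reasoned that a step ending in a carbene would lie uphill, so the transition state should resemble the product and be late. It reasoned that the oxygen lone pair would reach Si2 while Si2-C9 still stood, so Si2-O4 should change before Si2-C9. The forecaster expected no intermediate, so the path should run in a single stage. The forecaster argued that the barrier would exceed the energy of forming the carbene by an extra cost for the bridged geometry.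

Throughout, energies are given in electronic energy at B3LYP-D3(BJ)/def2-SVP in the gas phase, unless something else is named, and a barrier is counted from the minimum at the reactant end of the path, and by bond order is meant the Wiberg bond order in the IAO basis, by charge the IAO charge.

The atom to watch is Si2. 2% into the stretch of the path in which the bonds change, the electronic energy at B3LYP-D3(BJ)/def2-SVP in the gas phase stands at 25.8 kcal/mol above the minimum at the reactant end of the path; Si2-O4 is 2.19 Å long (bond order 0.12), Si2-C9 is 1.91 Å long (0.83).

Where does the transition state lie? The transition state comes at 49% of the stretch of the path in which the bonds change. The blind forecast that the transition state would be late does not hold: the two forming and breaking bonds have made 58% of their change in bond order at the transition state, on average: by that measure (under 40% early, over 60% late) it is central; where it lies on the way, in per cent of the stretch, is another measure.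

How high is the climb? The calculation arrives at a barrier in electronic energy above the minimum at the reactant end of the path at ωB97M-V/def2-TZVP//B3LYP-D3(BJ)/def2-SVP in the gas phase that comes to 29.2 kcal/mol. Beside it stands a barrier in electronic energy above the minimum at the reactant end of the path at B3LYP-D3(BJ)/def2-SVP in the gas phase that comes to 36.2 kcal/mol. The blind forecast of 30.0 kcal/mol for the barrier in electronic energy above the minimum at the reactant end of the path at B3LYP-D3(BJ)/def2-SVP in the gas phase came out 6.2 kcal/mol too low.

Do Si2-O4 and Si2-C9 change together or one after the other? The blind forecast that Si2-O4 would change before Si2-C9 along the path stays open: the calculation does not settle it.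

How many stages does the path have? The forecast that the path would run in one stage holds: the path has a single stage.

What do Si2-O4 and Si2-C9 look like beyond the transition state? 74% into the stretch of the path in which the bonds change, the electronic energy at B3LYP-D3(BJ)/def2-SVP in the gas phase stands at 35.1 kcal/mol above the minimum at the reactant end of the path; Si2-O4 is 1.77 Å long (bond order 0.57), Si2-C9 is 2.25 Å long (0.25).

At 74% of that stretch the path is not yet at its end: the energy there lies 2.3 kcal/mol above the minimum at the product end of the path. The calculation gives a reaction energy in electronic energy between the minima at the two ends of the path at B3LYP-D3(BJ)/def2-SVP in the gas phase that comes to 32.8 kcal/mol.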